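`C[C:3]1(C)[CH2:9][CH:7]1[C:1](=O)ON`

Four atoms make up the ring in which the bonds change here: C1, C3, C7 and C9. The reaction as drawn is `C[C:3]1(C)[CH2:9][CH:7]1[C:1](=O)ON>>C[C:3](C)([C:1](=O)ON)[CH:7]=[CH2:9]`. On the left stands a three-membered carbon ring made of C3, C7 and C9. C3 carries two methyl groups, C9 is a methylene, and C7 carries one hydrogen and the carbonyl carbon C1. C1 in turn holds the carbonyl oxygen and a second oxygen that is bonded to an amino nitrogen. On the right the three-membered ring is gone. C3 keeps its two methyl groups and its bond to C7, but it now also holds C1, and C7 and C9 make up a vinyl group. So the carbonyl carbon has moved across from C7 to C3, and the ring has opened. Bond by bond: C3-C1 forms. C3-C9 breaks, and C7-C1 breaks as well. C7-C9 rises to a double bond. The methyl groups, the two oxygens and the amino nitrogen keep their bonds as drawn.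

Some ground rules for the numbers: the level is B3LYP-D3(BJ)/def2-SVP in the gas phase and the energies are given in electronic energy, unless something else is named; a barrier is counted from the minimum at the reactant end of the path. Bond orders are Wiberg bond orders in the IAO basis.

Three bonds carry the story: C3-C1, C3-C9 and C7-C1. Do they change together or one after the other? Along the path C3-C9 lags behind C3-C1, and along the path C7-C1 lags behind C3-C9. At what points of the path does each of the three pass the middle of its change? C3-C1 reaches half of its change at 24% of the stretch of the path in which the bonds change, C3-C9 reaches half of its change at 50% of that stretch, and C7-C1 reaches half of its change at 78% of that stretch. The path has a single stage.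

Now the top of the path. Where does the transition state lie? The transition state lies at 57% of the stretch of the path in which the bonds change. The atoms to look at there are C1, C3 and C7: at 57% of the stretch of the path in which the bonds change the electronic energy at B3LYP-D3(BJ)/def2-SVP in the gas phase is 90.5 kcal/mol above the minimum at the reactant end of the path, with C3-C1 at 1.56 Å (bond order 0.81), C3-C9 at 2.13 Å (0.41), C7-C1 at 1.60 Å (0.76). The climb comes out as a 90.5 kcal/mol barrier in electronic energy above the minimum at the reactant end of the path at B3LYP-D3(BJ)/def2-SVP in the gas phase. Beside it stands an 88.3 kcal/mol barrier in electronic energy above the minimum at the reactant end of the path at ωB97M-V/def2-TZVP//B3LYP-D3(BJ)/def2-SVP in the gas phase.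

How do C3-C1, C3-C9 and C7-C1 stand against each other at the transition state? At the transition state, C3-C1 is further along than C3-C9, and C3-C9 is further along than C7-C1 at the transition state. And how far have the bond changes come overall at that point? Judged by how far the bond changes have come at the transition state, 57% on average (under 40% early, over 60% late), the transition state is central; the per cent of the stretch says where it lies on the way, which is another measure.

Then the eye goes to C7-C1 and C3-C9: at 97% of the stretch of the path in which the bonds change the electronic energy at B3LYP-D3(BJ)/def2-SVP in the gas phase is 55.8 kcal/mol above the minimum at the reactant end of the path, with C3-C1 at 1.45 Å (bond order 0.99), C3-C9 at 2.42 Å (0.03), C7-C1 at 1.90 Å (0.26). The point at 97% of that stretch is not the path's end: its energy stands 55.7 kcal/mol above the minimum at the product end of the path. For the step as a whole the calculation gives a 0.1 kcal/mol reaction energy in electronic energy between the minima at the two ends of the path at B3LYP-D3(BJ)/def2-SVP in the gas phase.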